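We have `Cl[C@H:3]1[CH2:7][C:1](c2ccccc2)=[N:9]1>>Cl/[CH:3]=[N:9]/[C:1](c1ccccc1)=[CH2:7]` on the board. The one bond that has to break is C7-C3, and the drawing shows no bond forming between atoms that start apart. C7-C1 rises to a double bond, N9-C3 rises to a double bond, and C1-N9 drops to a single bond. That gives us four bonds to watch, and only one of them disappears. The step drawn here, read from left to right, is a four-electron ring opening of a 1-azetine.

Let us read the substituents. The ring of the reactant holds four atoms. Chlorine is attached to C3, which also carries one hydrogen. C7 carries two hydrogens, the phenyl group is attached to C1, and N9 has no substituent. The product is an open chain running C3, N9, C1, C7, with chlorine on C3 at one end and a methylene group at the other, and the phenyl group is still on C1.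

So we have some questions to put. How long is C7-C3 at the saddle point? How far has it gone by then, and where do the three other bonds stand? Does either end of the breaking bond pick up charge? How high is the climb, and where does the step end?

Let us take them in turn. The charges are IAO charges and the bond orders are of Wiberg's kind, in the IAO basis, at B3LYP-D3(BJ)/def2-SVP. The reactant has C7-C3 measuring 1.55 Å at the reactant end of the path, and the saddle point has C7-C3 measuring 2.09 Å at the transition state. In that same structure we read C7-C3 with a bond order of 0.55. The three remaining ring bonds show C7-C1 with a bond order of 1.32, N9-C3 with a bond order of 1.35 and C1-N9 with a bond order of 1.45. For the breaking bond, C7-C3 has made 47% of its change in bond order. This is a central transition state.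

Now we look at the two ends of the breaking bond, each read at both points. On the methylene end, the calculation has a charge of -0.29 e on C7 at the reactant end of the path and a charge of -0.35 e on C7 at the transition state. On the chlorine-bearing end, we see a charge of 0.03 e on C3 at the reactant end of the path and a charge of 0.02 e on C3 at the transition state.

What remains is the energy. The level is M06-2X/def2-TZVP//B3LYP-D3(BJ)/def2-SVP in the gas phase and the energies are given in free energy (low modes after Grimme, 1 atm), unless something else is named; a barrier is counted from the minimum at the reactant end of the path. For the climb itself, the calculation arrives at a 31.1 kcal/mol barrier in free energy (low modes after Grimme, 1 atm) above the minimum at the reactant end of the path at M06-2X/def2-TZVP//B3LYP-D3(BJ)/def2-SVP in the gas phase. Does a surrounding continuum alter that climb? Going from the gas phase to the SMD (solvation model based on density) continuum model of acetonitrile at B3LYP-D3(BJ)/def2-SVP, in electronic energy, raises the barrier, counted from the reactant at its lowest located minimum, by 2.2 kcal/mol. And where does the path end? We finish on a reaction energy in free energy (low modes after Grimme, 1 atm) between the minima at the two ends of the path at M06-2X/def2-TZVP//B3LYP-D3(BJ)/def2-SVP in the gas phase that comes to -2.9 kcal/mol.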